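Start with the ether as drawn, `FC(F)/[CH:3]=[CH:8]/[CH2:7][O:2][CH:9]=[CH2:4]`. O2 links a vinyl group, C9 and C4, to an allyl chain, C7, C8 and C3. C3 carries the difluoromethyl group; C4 is an unsubstituted methylene end.

Which bonds must change to reach `FC(F)[C@H:3]([CH2:4][CH:9]=[O:2])[CH:8]=[CH2:7]`? C4-C3 forms and O2-C7 breaks. C9-O2 rises to a double bond and C7-C8 rises to a double bond. C4-C9 drops to a single bond and C8-C3 drops to a single bond. O2 ends in an aldehyde, C7 in a terminal vinyl group, and C3 becomes a stereocentre bearing the difluoromethyl group. At the saddle point the reacting atoms form a ring of six atoms, in a boat shape.

What would one expect for the energy of reaction? The forecaster reasoned that trading a carbon-carbon double bond for a carbonyl group should pay well. It thought that the tertiary carbon next to the difluoromethyl group might take a little of that gain away.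

How high should the barrier be? The forecaster assumed a chair path of the unsubstituted parent as its reference. It reasoned that the boat should add a cost of its own through eclipsing and a flagpole contact. It expected a further penalty because the difluoromethyl group would destabilise positive character on the allyl part.

An energy needs a convention: unless something else is named, an energy here is an electronic energy at ωB97M-V/def2-TZVP on geometries from B3LYP-D3(BJ)/def2-SVP in the gas phase, and a barrier is counted from the reactant at its lowest located minimum.

On that footing the rearrangement shows a barrier of 38.5 kcal/mol in electronic energy above the reactant at its lowest located minimum at ωB97M-V/def2-TZVP//B3LYP-D3(BJ)/def2-SVP in the gas phase. The blind forecast of 37.0 kcal/mol for the barrier in electronic energy above the reactant at its lowest located minimum at ωB97M-V/def2-TZVP//B3LYP-D3(BJ)/def2-SVP in the gas phase came out 1.5 kcal/mol too low, which counts as a hit.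

The product side comes next. Regarding the energy balance, the blind forecast of -18.0 kcal/mol for the reaction energy in electronic energy between the separate, relaxed molecules of the two sides at ωB97M-V/def2-TZVP//B3LYP-D3(BJ)/def2-SVP in the gas phase came out 0.3 kcal/mol too high, which counts as a hit.

From where else can the climb be counted? Following the path back from the saddle point leads to a minimum of its own, and from there the calculation finds a barrier of 36.8 kcal/mol in electronic energy above the minimum at the reactant end of the path at ωB97M-V/def2-TZVP//B3LYP-D3(BJ)/def2-SVP in the gas phase.

What do other levels make of the same geometries? Side by side, on the geometries optimised at B3LYP-D3(BJ)/def2-SVP, the saddle point's and those of the minima on both sides, the barrier in electronic energy above the reactant at its lowest located minimum in the gas phase comes to 32.1 kcal/mol at B3LYP-D3(BJ)/def2-SVP, 38.7 kcal/mol at M06-2X/6-311+G(d,p), 34.8 kcal/mol at PBE0-D3(BJ)/def2-TZVP and 38.5 kcal/mol at ωB97M-V/def2-TZVP. Against the geometry's own level, in electronic energy in the gas phase, the change from B3LYP-D3(BJ)/def2-SVP to PBE0-D3(BJ)/def2-TZVP//B3LYP-D3(BJ)/def2-SVP raises the barrier, counted from the reactant at its lowest located minimum, by 2.7 kcal/mol. Likewise, in electronic energy in the gas phase, the change from B3LYP-D3(BJ)/def2-SVP to M06-2X/6-311+G(d,p)//B3LYP-D3(BJ)/def2-SVP raises the barrier, counted from the reactant at its lowest located minimum, by 6.6 kcal/mol.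

What does a surrounding medium do? Going from the gas phase to a conductor-like polarizable continuum model of toluene at B3LYP-D3(BJ)/def2-SVP, in electronic energy, moves the barrier, counted from the reactant at its lowest located minimum, by 0.6 kcal/mol, which counts as about the same. With the other model of the same solvent, going from the gas phase to the SMD (solvation model based on density) continuum model of toluene at B3LYP-D3(BJ)/def2-SVP, in electronic energy, moves the barrier, counted from the reactant at its lowest located minimum, by 0.6 kcal/mol, which counts as about the same. For the polar medium, going from the gas phase to a conductor-like polarizable continuum model of acetonitrile at B3LYP-D3(BJ)/def2-SVP, in electronic energy, lowers the barrier, counted from the reactant at its lowest located minimum, by 1.1 kcal/mol.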